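In the reaction `CO[C@@H]1[C@@H](C#N)[C@H:6]2[N:2]=[N:7][C@:8]1(C)[N:1]=[N:5]2>>CO[C@@H]1[C@@H](C#N)[CH:6]=[N:2][N:7]=[C:8]1C.[N:5]#[N:1]`, C8 carries a methyl group and C6 a hydrogen atom. The ring carbon bonded to C8 bears a methoxy group, and the ring carbon bonded to C6 bears a cyano group. These two substituted carbons are bonded to each other, which gives a two-carbon link between C6 and C8. The reactant joins C6 and C8 by two other links, each made of two nitrogen atoms: C6 holds N5 and C8 holds N1, with a double bond between N1 and N5, while C6 also holds N2 and C8 also holds N7, with a double bond between N2 and N7. Two bonds break in this reaction, C8-N1 and N5-C6, and no new bond joins atoms that were apart in the reactant. N1-N5 rises to a triple bond, and these two atoms leave as a molecule of dinitrogen. C6-N2 rises to a double bond, C8-N7 rises to a double bond, and N2-N7 drops to a single bond. The other product is a six-membered ring of four carbon atoms and two adjacent nitrogen atoms.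

This reaction's class has a card (the numbers of one class's reactions, counted together), which rests on 30 reactions of our own computing; each is, as drawn, a retro-Diels-Alder loss of dinitrogen from the bridged adduct of an azine and an alkene or allene; all of them start from the adduct of 3-methyl-1,2,4,5-tetrazine and an (E)-1,2-disubstituted alkene. Energies are electronic energies at ωB97M-V/def2-TZVP//B3LYP-D3(BJ)/def2-SVP in the gas phase; a barrier counts from the minimum at the reactant end of the path. The card's barriers have a median of 12.0 kcal/mol; eight of ten lie between 11.4 kcal/mol and 13.0 kcal/mol. Tried on its own members, each left out in turn, the median of the others misses the calculated barrier by 0.6 kcal/mol on the mean; 100% of these estimates lie within two kcal/mol. The estimate for this reaction is 12.1 kcal/mol: the median of the members beside it. Computed, this reaction's barrier comes to 11.8 kcal/mol. Among the card's barriers this one lies inside the span that holds eight of ten. The estimate is 0.3 kcal/mol too high; this miss is smaller than the card's mean error, 0.6 kcal/mol. The two breaking bonds go by length on the card: the shorter of each reaction with the shorter ones, the longer with the longer; at the saddle point, for the shorter breaking bond (N5-C6 here) the card's middle eight tenths run from 1.77 Å to 1.81 Å, the card's estimate is 1.79 Å, the calculated length 1.80 Å; for the longer breaking bond (C8-N1 here) the card's middle eight tenths run from 1.81 Å to 1.85 Å, the card's estimate is 1.83 Å, the calculated length 1.81 Å.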